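`C[C:2]#[N+:9][N-:4]c1ccccc1.c1coc([CH:5]=[O:7])n1`

Five atoms make up the ring in which the bonds change: C2, N9 and N4 from one molecule, C5 and O7 from the other. The reaction as drawn is `C[C:2]#[N+:9][N-:4]c1ccccc1.c1coc([CH:5]=[O:7])n1>>C[C:2]1=[N:9][N:4](c2ccccc2)[C@@H:5](c2ncco2)[O:7]1`. As drawn, from left to right, this step is a 1,3-dipolar cycloaddition of a nitrile imine to a carbonyl group. Partner A is `C[C:2]#[N+:9][N-:4]c1ccccc1`, which bears C2, N4 and N9, and partner B is `[O:7]=[CH:5]c1ncco1`, which bears C5 and O7.

Which bonds have to form? C2 has to join O7 and N4 has to join C5, so two new bonds close the ring, one at each end of the three-atom chain. In the product, O7-C5 drops to a single bond, the triple bond between C2 and N9 is drawn as a double bond, and the formal charges on N9 and N4 are gone.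

What sits on the reacting atoms? C2 carries a methyl group and N4 carries a phenyl group. N9, in the middle of the chain, carries no substituent. C5 carries a hydrogen and an oxazole ring, and it is a stereocentre in the product. Two questions are open: how far have the new bonds come at the saddle point, and what does each molecule pay to reach that shape?

Start with the lengths. The optimised structure has C2-O7 at 2.02 Å and N4-C5 at 2.29 Å at the transition state, against C2-O7 measuring 1.37 Å at the product end of the path and N4-C5 measuring 1.46 Å.

Is one new bond further on than the other? Bond orders are Wiberg bond orders in the IAO basis and charges are IAO charges, at B3LYP-D3(BJ)/def2-SVP. The saddle point carries a C2-O7 bond order of 0.27 at the transition state and an N4-C5 bond order of 0.26. C2-O7 and N4-C5 are about equally far along at the transition state.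

Where, then, does this point stand between the two ends? On average the two forming bonds stand at 26% of their change in bond order at the transition state, and the transition state is early. The path runs in one stage.

And the bonds of the ring that exist from the outset? The same structure has a C2-N9 bond order of 2.18 at the transition state, an O7-C5 bond order of 1.55 and an N9-N4 bond order of 1.28.

What motion carries the system across the saddle point? The structure has a single imaginary frequency of 336i cm-1, and of the stretching of the two forming bonds in the imaginary mode, C2-O7 makes up 74%.

Now the energies. Unless the sentence names something else, read every energy as electronic energy at ωB97M-V/def2-TZVP on geometries from B3LYP-D3(BJ)/def2-SVP in the gas phase and every barrier as measured from the separated molecules. Which partner pays the bigger price for its shape? The electronic distortion energy of partner B at B3LYP-D3(BJ)/def2-SVP in the gas phase, 3.8 kcal/mol, is smaller than that of partner A, 14.7 kcal/mol. The two bent partners then meet with an electronic interaction energy of -23.6 kcal/mol between the two distorted partners at the transition state at B3LYP-D3(BJ)/def2-SVP in the gas phase.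

How high is the barrier? The calculation arrives at a barrier of -3.0 kcal/mol at ωB97M-V/def2-TZVP//B3LYP-D3(BJ)/def2-SVP in the gas phase, in electronic energy, above the separated molecules. Beside it stands a barrier of 7.8 kcal/mol at ωB97M-V/def2-TZVP//B3LYP-D3(BJ)/def2-SVP in the gas phase, in electronic energy, above the complex of the two partners. Counted from the separated molecules this barrier is negative: the two first bind to a complex 10.8 kcal/mol below them, and the saddle point still lies below where they started.

Where does the step end? The ring closes with a reaction energy of -59.3 kcal/mol at ωB97M-V/def2-TZVP//B3LYP-D3(BJ)/def2-SVP in the gas phase, in electronic energy, between the separate, relaxed molecules of the two sides.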